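`C[C@@:1]12CC[C@@H:9]([CH:3]=[N:2]1)[N:8]=[N:6]2>>C[C:1]1=[N:2][CH:3]=[CH:9]CC1.[N:8]#[N:6]`

`CS[C@H]1C[C@H:9]2[CH:3]=[N:2][C@:1]1(C)[N:6]=[N:8]2>>CS[C@H]1C[CH:9]=[CH:3][N:2]=[C:1]1C.[N:8]#[N:6]`

As drawn, from left to right, either reaction is a retro-Diels-Alder loss of dinitrogen from the bridged adduct of an azine and an alkene or allene.

The single change between the two structures is one substituent: where the hydrogen member has a hydrogen on a ring carbon, the methylthio member has a methylthio group, bonded to that carbon through sulfur. Each reactant is a bridged bicycle with bridgehead carbons C1 and C9. C1 carries a methyl group, C9 a hydrogen. Three two-atom bridges join them: N2 and C3, double-bonded to each other, with N2 on C1; N6 and N8, double-bonded to each other, with N6 on C1 and N8 on C9; and a two-carbon bridge. In the hydrogen member that bridge is two methylene groups. In the methylthio member, the bridge carbon bonded to C1 bears the group. The group therefore stands next to a reacting atom, on a carbon with no bond broken or made. In both members, C1-N6 and N8-C9 break, and no new bond forms between separate atoms. C3-N2 drops to a single bond, while C1-N2 and C9-C3 rise to double bonds and N6-N8 rises to a triple bond. The products are dinitrogen and a six-membered ring, with the methyl group on C1.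

The kind of energy and the level stay the same throughout: electronic energy, at B3LYP-D3(BJ)/def2-SVP; no lower barrier is named where the two lie within 1.0 kcal/mol; the geometries come from the gas phase for both media; a barrier means, for both members, the height above the reactant at its lowest located minimum.

The hydrogen member's barrier stands at 7.1 kcal/mol and the methylthio member's at 6.0 kcal/mol in the gas phase: the two lie 1.1 kcal/mol apart, and the methylthio member has the lower barrier.

In a conductor-like polarizable continuum model of toluene the calculation gives 8.1 kcal/mol for the hydrogen member and 7.0 kcal/mol for the methylthio member: the two lie 1.1 kcal/mol apart, and the methylthio member has the lower barrier.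

The barriers move by +1.0 kcal/mol for the hydrogen member and by +1.0 kcal/mol for the methylthio member between the gas phase and the conductor-like model of toluene; the gap, the methylthio member's barrier less the hydrogen member's, stays at -1.1 kcal/mol: unchanged to the tenth.

For the 416 pairs counted in this class, which 385 reactions make up, 1.0 kcal/mol is the median size of a barrier's move and 0.1 kcal/mol that of a gap's; eight of ten gaps move by 0.2 kcal/mol or less; the order that is called in the gas phase, in 71 pairs, stands in the conductor-like model of toluene in 58, is turned round in none and is too close to call in 13; this pair is among those counted.

For a further pair of this class, the gap in the gas phase carries over to the conductor-like model of toluene as it is, within 0.2 kcal/mol in eight cases of ten; a barrier by itself moves by 1.0 kcal/mol in the median, at least twice as far as a gap (0.1 kcal/mol); these numbers are on the change of medium alone, not on how true the continuum model is.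

Worked on this pair: a move of 0.0 kcal/mol, within the allowance of 0.2 kcal/mol; the pair's order holds: the methylthio member has the lower barrier in the gas phase and in the conductor-like model of toluene.

How often such an estimate holds was counted on some computed cases of the class; for further cases it may hold less often.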